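Both paths start from the same molecule, `CC(=O)c1ccc([C@@H:9]2[CH:5]=[CH:1][CH2:8][S:4]2(=O)=O)cc1`, and both release sulfur dioxide, `O=[S:4]=O`. The reactant is a five-membered ring closed through a sulfonyl sulfur, with one carbon-carbon double bond in the ring and an aryl ring on one of the two carbons attached to sulfur. Reading round the ring, S4 is joined to C9, C9 to C5, C5 to C1, C1 to C8 and C8 back to S4. C9 carries a hydrogen and the benzene ring, whose acetyl group stands para to C9 and takes no part in any bond change. C5 and C1 carry one hydrogen each, and C8 carries two. The ring double bond lies between C5 and C1.

Both sulfur-carbon bonds are lost in the same step: C9-S4 breaks and C8-S4 breaks. Sulfur leaves with its two oxygens and no carbon. Along the four carbons left behind, C9-C5 rises to a double bond, C1-C8 rises to a double bond, and C5-C1 drops to a single bond. The product is an open chain with the aryl ring at C9 and a methylene end at C8. This list of bond changes is the same on both paths.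

The paths separate in the shape of the diene that leaves. In the E-alkene the aryl ring and C1 lie on opposite sides of C9-C5, in the Z-alkene on the same side. The E-alkene path is `CC(=O)c1ccc([C@@H:9]2[CH:5]=[CH:1][CH2:8][S:4]2(=O)=O)cc1>>CC(=O)c1ccc(/[CH:9]=[CH:5]/[CH:1]=[CH2:8])cc1.O=[S:4]=O`, and the Z-alkene path is `CC(=O)c1ccc([C@@H:9]2[CH:5]=[CH:1][CH2:8][S:4]2(=O)=O)cc1>>CC(=O)c1ccc(/[CH:9]=[CH:5]\[CH:1]=[CH2:8])cc1.O=[S:4]=O`. Two paths with one list of bonds leave three questions open. How long are C9-S4 and C8-S4 at each transition state? How high is each barrier? And does any distance at the transition state go along with the barrier?

Take the E-alkene path. Its optimised saddle point has lengths of 2.42 Å for C9-S4 and 2.21 Å for C8-S4 at the E-alkene transition state. The Z-alkene path shows lengths of 2.48 Å for C9-S4 and 2.24 Å for C8-S4 at the Z-alkene transition state. Setting the two paths side by side on how far their bonds have come needs a measure beyond length. By bond order is meant the Wiberg bond order in the IAO basis, at B3LYP-D3(BJ)/def2-SVP. With that measure, the two paths are about the same in the mean share of their change in bond order that the two breaking bonds have made and the synchronicity, all at the transition state. As for the place of each saddle point along its path, the transition state is central in both paths.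

The question of height comes next. What follows is electronic energy at ωB97M-V/def2-TZVP on geometries from B3LYP-D3(BJ)/def2-SVP in the gas phase wherever nothing else is named, with each barrier counted from the reactant at its lowest located minimum. On that footing, from the Z-alkene path to the E-alkene path the barrier in electronic energy above the reactant at its lowest located minimum at ωB97M-V/def2-TZVP//B3LYP-D3(BJ)/def2-SVP in the gas phase goes down by 4.9 kcal/mol, from 34.3 kcal/mol to 29.4 kcal/mol. The E-alkene path is favoured over the Z-alkene path, of the paths computed.

The separated products come next. The reaction energy in electronic energy between the separate, relaxed molecules of the two sides at ωB97M-V/def2-TZVP//B3LYP-D3(BJ)/def2-SVP in the gas phase on the Z-alkene path, 15.8 kcal/mol, is higher than that on the E-alkene path, 13.3 kcal/mol. A second pair of barriers stands beside the first: the barrier in electronic energy above the reactant at its lowest located minimum at B3LYP-D3(BJ)/def2-SVP in the gas phase on the Z-alkene path, 18.9 kcal/mol, is higher than that on the E-alkene path, 15.7 kcal/mol.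

Back at the saddle points, one distance can be set side by side across the paths: C9-S4 at the E-alkene transition state, 2.42 Å, is shorter than that bond at the Z-alkene transition state, 2.48 Å. And the C9-S4 distance at the transition state: does it go along with the barrier?

In this pair the lower barrier in electronic energy above the reactant at its lowest located minimum at ωB97M-V/def2-TZVP//B3LYP-D3(BJ)/def2-SVP in the gas phase goes with the shorter C9-S4 distance at the transition state.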